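Let us begin on the left of the board, with `O=[N+]([O-])c1cccc(/[CH:2]=[CH:9]/[CH2:4][N:1]=[N+:3]=[N-:5])c1`. C2 bears the aromatic ring, and that ring carries a nitro group meta to C2. C2 is double-bonded to C9, C9 is bonded to the methylene carbon C4, and C4 holds the azide through N1, with N3 in the middle of the chain and N5 at its end. On the right we write `O=[N+]([O-])c1cccc([C@H:2]([N:5]=[N+:3]=[N-:1])[CH:9]=[CH2:4])c1`. Here C2 still bears the ring, and it now holds N5 as well, while C9 is double-bonded to C4, a methylene end. The azide chain has swapped the atom it uses to attach and the carbon it sits on.

So N5-C2 forms and N1-C4 breaks. C4-C9 rises to a double bond and C9-C2 drops to a single bond. The step drawn here, read from left to right, is a [3,3]-sigmatropic shift of an allylic azide (Winstein rearrangement).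

Now our question for today. How high is the climb from left to right, and what do we mean when we say the barrier of this saddle point? One saddle point can carry several numbers, all of them correct. How far apart do they stand here?

To have common footing, we agree that energies are given in electronic energy at ωB97M-V/def2-TZVP//B3LYP-D3(BJ)/def2-SVP in the gas phase, unless something else is named, and a barrier is counted from the reactant at its lowest located minimum. The saddle point then carries a 28.0 kcal/mol barrier in electronic energy above the reactant at its lowest located minimum at ωB97M-V/def2-TZVP//B3LYP-D3(BJ)/def2-SVP in the gas phase.

Next we leave the geometries alone and swap only the method of the energy evaluation. On the geometries optimised at B3LYP-D3(BJ)/def2-SVP, the saddle point's and those of the minima on both sides, the barrier in electronic energy above the reactant at its lowest located minimum in the gas phase comes to 25.8 kcal/mol at B3LYP-D3(BJ)/def2-SVP, 22.9 kcal/mol at B3LYP-D3(BJ)/def2-TZVP, 29.7 kcal/mol at PBE0-D3(BJ)/def2-SVP, 26.8 kcal/mol at PBE0-D3(BJ)/def2-TZVP and 28.0 kcal/mol at ωB97M-V/def2-TZVP. Two of these moves get a line of their own, both measured from the level of the geometry. We begin with the basis set: in electronic energy in the gas phase, the change from B3LYP-D3(BJ)/def2-SVP to B3LYP-D3(BJ)/def2-TZVP//B3LYP-D3(BJ)/def2-SVP lowers the barrier, counted from the reactant at its lowest located minimum, by 2.9 kcal/mol. Then comes the functional: in electronic energy in the gas phase, the change from B3LYP-D3(BJ)/def2-SVP to PBE0-D3(BJ)/def2-SVP//B3LYP-D3(BJ)/def2-SVP raises the barrier, counted from the reactant at its lowest located minimum, by 3.9 kcal/mol.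

Last, we surround the molecule with a continuum. Going from the gas phase to a conductor-like polarizable continuum model of acetonitrile at B3LYP-D3(BJ)/def2-SVP, in electronic energy, lowers the barrier, counted from the reactant at its lowest located minimum, by 1.9 kcal/mol. Next on the board, going from the gas phase to the SMD (solvation model based on density) continuum model of acetonitrile at B3LYP-D3(BJ)/def2-SVP, in electronic energy, lowers the barrier, counted from the reactant at its lowest located minimum, by 1.9 kcal/mol. And for the third treatment, going from the gas phase to the SMD (solvation model based on density) continuum model of toluene at B3LYP-D3(BJ)/def2-SVP, in electronic energy, moves the barrier, counted from the reactant at its lowest located minimum, by 0.5 kcal/mol, which counts as about the same.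

Where does the step lead, once the azide chain sits on C2? The path ends with a reaction energy in electronic energy between the minima at the two ends of the path at B3LYP-D3(BJ)/def2-SVP in the gas phase that comes to 4.4 kcal/mol. The step closes with a reaction energy in electronic energy between the minima at the two ends of the path at ωB97M-V/def2-TZVP//B3LYP-D3(BJ)/def2-SVP in the gas phase that comes to 2.6 kcal/mol.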